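`[CH2:6]1c2cc(C(Nc3ccccc3)=O)nn2CC[CH2:3][N:4]1[C:2](=[O:7])[c:1]1[nH]cc[c:5]1C`

A: The part that moves is C2-N4, the bond from the carbonyl carbon C2 to the ring nitrogen N4, in this molecule: `[CH2:6]1c2cc(C(Nc3ccccc3)=O)nn2CC[CH2:3][N:4]1[C:2](=[O:7])[c:1]1[nH]cc[c:5]1C`.

B: C2 also holds O7 and the pyrrole carbon C1, and the neighbouring ring carbon C5 carries a methyl group. N4 has the methylenes C3 and C6 as its other partners. C3 starts a saturated chain, and C6 joins the pyrazole, which also bears a carboxamide with a phenyl group on its nitrogen.

A: What kind of motion is this?

B: No bond forms or breaks: this is a rotation about the carbon-nitrogen bond in a tertiary amide.

A: Where do the numbers come from?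

B: Behind energies and geometries stands OrbMol v2 (a neural network potential).

A: The forecaster saw only the drawing and the motion, and reasoned that turning C2-N4 broke the overlap between the nitrogen lone pair and the carbonyl. The electron-rich pyrrole on C2 was thought to compete with that nitrogen, weakening the amide resonance and lowering the barrier below that of a simple dialkyl amide. The methyl on C5 was judged to crowd the amide and push the pyrrole out of plane, straining the start, and the lone molecule, with no surroundings to support its polar form, was thought to lose a little more of the barrier. The ring was held to keep C3 and C6 back from the acyl group, adding little hindrance at the transition state. As C6 hung on the flat pyrazole and C3 belonged to a flexible chain, the forecaster reckoned C6 beside O7 about as good as the start, with a mild penalty for C3 against the methylpyrrole, and committed to a small positive difference. At the transition state the axis was expected to lose its double-bond character and stretch.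

B: Which group holds the side of O7 in the calculation?

A: The side of O7 is held by C3 before the turn and by C6 after the turn. The torsion O7-C2-N4-C3 passes from about -5° through 73° at the saddle to about 155°. The torsion angle O7-C2-N4-C6 is about -150° before the turn, -63° at the saddle point and about 0° after the turn.

B: And the axis itself?

A: C2-N4 passes from 1.38 Å through 1.45 Å in the transition state to 1.38 Å. On the axis at the transition state the forecaster offered 1.44 Å, which is 0.01 Å too short. C2-O7 is 1.22 Å before the turn, 1.21 Å at the saddle and 1.22 Å after the turn. The total of the bond angles around N4 goes from 352° before the turn to about 345° at the transition state and to 356° after the turn.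

B: What stands behind these geometries?

A: The potential mimics ωB97M-V with def2-TZVPD.

B: What do the neighbours of the axis do?

A: C1-C2 turns as well on the way. The tilt about C1-C2, counted from flat, goes from about 55° before the turn to about 0° in the transition state and to about 40° after the turn. Before the turn C2-C1 is 1.48 Å, at the transition state 1.44 Å, after the turn 1.48 Å. At the saddle point both groups on N4 lean toward O7, one on each face of the carbonyl plane.

B: And the energies?

A: Barriers start from the starting minimum, in gas-phase electronic energy. The path passes through a saddle point 10.6 kcal/mol above the start. The path began from one initial conformer. The guess of 14.0 kcal/mol for the barrier proved 3.4 kcal/mol too high. The step ends 1.1 kcal/mol above its start. For the end minus the start the guess was 0.4 kcal/mol, 0.7 kcal/mol too low. The step also carries a return barrier of 9.5 kcal/mol.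

B: Does the bond have another route?

A: Only one of the two ways over the top was computed.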